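On the left of `C=C(C1CCC1)/[CH:2]=[CH:3]\[CH:4]=[CH:5]/[CH3:9]>>C=C(C1CCC1)[CH2:2]/[CH:3]=[CH:4]\[CH:5]=[CH2:9]`, C9 is a methyl carbon attached to C5, and H9 is one of its three hydrogens. At the other end of the chain, C2 carries one hydrogen and is joined to an alkene carbon that bears a methylene end and a cyclobutyl group with its four-membered ring. That ring and that methylene end carry no reacting label, and both are drawn unchanged on the right. The chain C9, C5, C4, C3, C2 runs over five carbons, with double bonds drawn between C2 and C3 and between C4 and C5. On the right, the former H9 stands on C2: the H9-C2 bond forms and the H9-C9 bond breaks. The drawn double bonds change places as well: C3-C2 drops to a single bond, C5-C4 drops to a single bond, C4-C3 rises to a double bond and C9-C5 rises to a double bond. C9 becomes a methylene end, and C2 becomes a carbon with two hydrogens. The step drawn here, read from left to right, is a [1,5]-sigmatropic hydrogen shift.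

The saddle point of this step and the minima on both sides were optimised at B3LYP-D3(BJ)/def2-SVP, and the other levels named here are single points on those structures. How high does the saddle point stand above the reactant? What barrier does each single point give, and how far does each stand from the value at the level of the geometry? Unless something else is named, barriers are counted from the reactant at its lowest located minimum and given in electronic energy, in the gas phase, at B3LYP-D3(BJ)/def2-SVP. On the optimised structures, the calculation finds a barrier of 37.3 kcal/mol above the reactant at its lowest located minimum, in electronic energy at B3LYP-D3(BJ)/def2-SVP in the gas phase.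

Among the single points, the saddle point and the reactant minimum first yield a barrier of 39.8 kcal/mol above the reactant at its lowest located minimum, in electronic energy at M06-2X/6-31G(d)//B3LYP-D3(BJ)/def2-SVP in the gas phase. The next single point brings a barrier of 36.5 kcal/mol above the reactant at its lowest located minimum, in electronic energy at PBE0-D3(BJ)/def2-TZVP//B3LYP-D3(BJ)/def2-SVP in the gas phase. A third returns a barrier of 40.0 kcal/mol above the reactant at its lowest located minimum, in electronic energy at ωB97M-V/def2-TZVP//B3LYP-D3(BJ)/def2-SVP in the gas phase.

Now the two minima. What separates reactant and product in energy? The optimised structures carry a reaction energy of 3.0 kcal/mol between the reactant and the product, each at its lowest located minimum, in electronic energy at B3LYP-D3(BJ)/def2-SVP in the gas phase. The first single point gives a reaction energy of 2.8 kcal/mol between the reactant and the product, each at its lowest located minimum, in electronic energy at M06-2X/6-31G(d)//B3LYP-D3(BJ)/def2-SVP in the gas phase. From the second comes a reaction energy of 2.9 kcal/mol between the reactant and the product, each at its lowest located minimum, in electronic energy at PBE0-D3(BJ)/def2-TZVP//B3LYP-D3(BJ)/def2-SVP in the gas phase. The third yields a reaction energy of 1.5 kcal/mol between the reactant and the product, each at its lowest located minimum, in electronic energy at ωB97M-V/def2-TZVP//B3LYP-D3(BJ)/def2-SVP in the gas phase.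

What remains is the distance of each barrier from the value at the level of the geometry, in the same order of levels. For the first single point, with B3LYP-D3(BJ)/def2-SVP as the reference, M06-2X/6-31G(d)//B3LYP-D3(BJ)/def2-SVP gives a barrier, counted from the reactant at its lowest located minimum, that is 2.5 kcal/mol higher, in electronic energy in the gas phase. For the second, with B3LYP-D3(BJ)/def2-SVP as the reference, PBE0-D3(BJ)/def2-TZVP//B3LYP-D3(BJ)/def2-SVP moves the barrier, counted from the reactant at its lowest located minimum, by no more than 0.8 kcal/mol, in electronic energy in the gas phase: the two values count as about the same. For the third, with B3LYP-D3(BJ)/def2-SVP as the reference, ωB97M-V/def2-TZVP//B3LYP-D3(BJ)/def2-SVP gives a barrier, counted from the reactant at its lowest located minimum, that is 2.7 kcal/mol higher, in electronic energy in the gas phase.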